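The frontier orbitals of the two molecules come into view at the outset, and partner A is `CC(C)(C)c1ccc[nH:4][c:9]1=[O:1]`, which bears O1, H4, N4 and C9, and partner B is `[OH2:3]`, which bears O3 and H3. Partner A has the HOMO of partner A at -6.2 eV at B3LYP-D3(BJ)/ma-def2-SVP (with p functions on hydrogen) and the LUMO of partner A at -1.3 eV at B3LYP-D3(BJ)/ma-def2-SVP (with p functions on hydrogen). Partner B has the HOMO of partner B at -8.8 eV at B3LYP-D3(BJ)/ma-def2-SVP (with p functions on hydrogen) and the LUMO of partner B at 1.2 eV at B3LYP-D3(BJ)/ma-def2-SVP (with p functions on hydrogen). Does one pairing of these orbitals stand apart from the other? The gap from the HOMO of partner A to the LUMO of partner B at B3LYP-D3(BJ)/ma-def2-SVP (with p functions on hydrogen), 7.4 eV, and the gap from the HOMO of partner B to the LUMO of partner A at B3LYP-D3(BJ)/ma-def2-SVP (with p functions on hydrogen), 7.5 eV, are about the same.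

What do the two partners have to do with each other? The step as drawn is `CC(C)(C)c1ccc[nH:4][c:9]1=[O:1].[OH2:3]>>CC(C)(C)c1ccc[n:4][c:9]1[OH:1].[OH2:3]`. As drawn, from left to right, this step is a tautomerisation by a 1,3-proton shift over one relay molecule.

Which bonds change? The drawing answers this. H4-N4 breaks and H4-O3 forms, while O3-H3 breaks and O1-H3 forms. C9-O1 drops to a single bond. Partner A is a six-membered ring with one nitrogen. C9 stands between N4 and the ring carbon that bears the tert-butyl group, and O1 sits on C9. Partner B brings only O3 and its hydrogens.

Can all of this happen in a single passage, or does the path stop on the way? The path has a single stage.

What does the saddle point look like? The four bonds there have lengths of 1.33 Å for H4-O3 and 1.08 Å for O1-H3 and 1.19 Å for H4-N4 and 1.42 Å for O3-H3 at the transition state. The two bonds that break start from an H4-N4 distance of 1.02 Å at the reactant end of the path and an O3-H3 distance of 0.99 Å. The two that form end at an H4-O3 distance of 0.99 Å at the product end of the path and an O1-H3 distance of 0.99 Å.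

How far has each bond come? Bond orders are Wiberg bond orders in the IAO basis and charges are IAO charges, at B3LYP-D3(BJ)/ma-def2-SVP (with p functions on hydrogen). O1-H3 stands at 73% of its change in bond order at the transition state, and H4-O3 stands at 43% of its change in bond order. O3-H3 stands at 71% of its change in bond order, and H4-N4 stands at 41% of its change in bond order. Of the two bonds that break, which has moved further? At the transition state, O3-H3 is further along than H4-N4.

Where between the two ends does this point lie? The four forming and breaking bonds have made 57% of their change in bond order on average at the transition state. This is a central transition state.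

What happens to the two oxygens on the way there? O1 carries a charge of -0.58 e on O1 at the reactant end of the path and then a charge of -0.50 e on O1 at the transition state. O3 carries a charge of -0.78 e on O3 at the reactant end of the path and then a charge of -0.85 e on O3 at the transition state.

How high is the climb? Unless something else is named, an energy here is an electronic energy with zero-point energy at ωB97M-V/def2-TZVP on geometries from B3LYP-D3(BJ)/ma-def2-SVP (with p functions on hydrogen) in a conductor-like polarizable continuum model of water, and a barrier is counted from the complex of the two partners; the geometries were optimised in that medium too. In the calculation it comes out as a 13.0 kcal/mol barrier at ωB97M-V/def2-TZVP//B3LYP-D3(BJ)/ma-def2-SVP (with p functions on hydrogen) in a conductor-like polarizable continuum model of water, in electronic energy with zero-point energy, above the complex of the two partners.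

What does it cost to bend each partner into shape? The electronic distortion energy of partner B at B3LYP-D3(BJ)/ma-def2-SVP (with p functions on hydrogen) in a conductor-like polarizable continuum model of water, 52.5 kcal/mol, is larger than that of partner A, 17.0 kcal/mol. With the attraction between the bent partners counted in, the 17.0 kcal/mol of electronic energy to distort partner A, the 52.5 kcal/mol of electronic energy to distort partner B and the electronic interaction energy of -60.7 kcal/mol between them add up to the barrier of 8.8 kcal/mol in electronic energy above the separated molecules at B3LYP-D3(BJ)/ma-def2-SVP (with p functions on hydrogen) in a conductor-like polarizable continuum model of water.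

Where does the step end? For the end of the path the calculation gives a 4.4 kcal/mol reaction energy at ωB97M-V/def2-TZVP//B3LYP-D3(BJ)/ma-def2-SVP (with p functions on hydrogen) in a conductor-like polarizable continuum model of water, in electronic energy with zero-point energy, between the minima at the two ends of the path.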